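Reactant as drawn: `O=C[C@@H]1[C@H](Cl)[C@H:7]2[C:6](=O)[O:9][C@@H:1]1[CH:3]=[CH:5]2`. C1 carries the ring oxygen O9 and is bonded to the ring carbon bearing the aldehyde group. C7 carries the carbonyl carbon C6 and is bonded to the ring carbon bearing the chlorine. The double bond between C3 and C5 links C1 and C7 on the other side of the bicycle. The aldehyde and the chlorine are each one carbon away from a reacting atom.

The whole step: `O=C[C@@H]1[C@H](Cl)[C@H:7]2[C:6](=O)[O:9][C@@H:1]1[CH:3]=[CH:5]2>>O=[C:6]=[O:9].O=C[C@@H]1[C@H](Cl)[CH:7]=[CH:5][CH:3]=[CH:1]1`.

As drawn, from left to right, this step is a retro-Diels-Alder loss of carbon dioxide from the bicyclic adduct of a 2-pyrone and an alkene.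

C7-C6 and C1-O9 break, and O9-C6 rises to a double bond as carbon dioxide departs. In the ring, C7-C5 and C3-C1 each rise to a double bond, while C5-C3 drops to a single bond.

From the structures one would expect the aldehyde and the chlorine to have a small effect on the barrier. The forecaster reasoned that their carbons would stay tetrahedral and would offer only mild inductive withdrawal. The forecaster argued that the cost of cleaving both bonds would be offset by the new diene pi system and the second carbonyl-type bond of the departing molecule. The forecaster judged that the barrier would lie mid-range for thermal lactone extrusions. The forecaster expected carbon dioxide to be an exceptionally stable departing molecule. The forecaster concluded that the reaction would be moderately exothermic, with no huge gain from the diene.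

How high is the climb? Unless something else is named, barriers are counted from the reactant at its lowest located minimum and given in electronic energy, in the gas phase, at ωB97M-V/def2-TZVP//B3LYP-D3(BJ)/def2-SVP.

The calculation places the saddle point at a barrier of 40.8 kcal/mol in electronic energy above the reactant at its lowest located minimum at ωB97M-V/def2-TZVP//B3LYP-D3(BJ)/def2-SVP in the gas phase.

The blind forecast of 30.0 kcal/mol for the barrier in electronic energy above the reactant at its lowest located minimum at ωB97M-V/def2-TZVP//B3LYP-D3(BJ)/def2-SVP in the gas phase came out 10.8 kcal/mol too low.

Now the kinds of energy, starting from that bare electronic number. Next in line comes a barrier of 38.2 kcal/mol in electronic energy with zero-point energy above the reactant at its lowest located minimum at ωB97M-V/def2-TZVP//B3LYP-D3(BJ)/def2-SVP in the gas phase. Enthalpy brings a barrier of 38.7 kcal/mol in enthalpy above the reactant at its lowest located minimum at ωB97M-V/def2-TZVP//B3LYP-D3(BJ)/def2-SVP in the gas phase.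

The free energy of activation is the gap in free energy between the saddle point and the reactant minimum, the quantity that enters a rate expression.

The harmonic treatment yields a barrier of 37.2 kcal/mol in free energy (harmonic, 1 atm) above the reactant at its lowest located minimum at ωB97M-V/def2-TZVP//B3LYP-D3(BJ)/def2-SVP in the gas phase. Its other standard state yields a barrier of 37.2 kcal/mol in free energy (harmonic, 1 M) above the reactant at its lowest located minimum at ωB97M-V/def2-TZVP//B3LYP-D3(BJ)/def2-SVP in the gas phase. The Grimme treatment of the low modes comes with a barrier of 37.7 kcal/mol in free energy (low modes after Grimme, 1 atm) above the reactant at its lowest located minimum at ωB97M-V/def2-TZVP//B3LYP-D3(BJ)/def2-SVP in the gas phase. Its other standard state comes with a barrier of 37.7 kcal/mol in free energy (low modes after Grimme, 1 M) above the reactant at its lowest located minimum at ωB97M-V/def2-TZVP//B3LYP-D3(BJ)/def2-SVP in the gas phase.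

Now the levels of theory, all on the same geometries. One set of structures, the saddle point and the minima on both sides as optimised at B3LYP-D3(BJ)/def2-SVP, gives a barrier in electronic energy above the reactant at its lowest located minimum in the gas phase of 34.0 kcal/mol at B3LYP-D3(BJ)/def2-SVP, 32.7 kcal/mol at B3LYP/6-31G(d), 30.5 kcal/mol at B3LYP-D3(BJ)/def2-TZVP, 43.7 kcal/mol at M06-2X/6-31G(d) and 40.8 kcal/mol at ωB97M-V/def2-TZVP.

Each shift, counted against the geometry's own level, goes on a line of its own in these notes. Going from B3LYP-D3(BJ)/def2-SVP to B3LYP/6-31G(d)//B3LYP-D3(BJ)/def2-SVP, in electronic energy in the gas phase, lowers the barrier, counted from the reactant at its lowest located minimum, by 1.3 kcal/mol. Going from B3LYP-D3(BJ)/def2-SVP to B3LYP-D3(BJ)/def2-TZVP//B3LYP-D3(BJ)/def2-SVP, in electronic energy in the gas phase, lowers the barrier, counted from the reactant at its lowest located minimum, by 3.5 kcal/mol. Going from B3LYP-D3(BJ)/def2-SVP to M06-2X/6-31G(d)//B3LYP-D3(BJ)/def2-SVP, in electronic energy in the gas phase, raises the barrier, counted from the reactant at its lowest located minimum, by 9.7 kcal/mol.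

Where does the step lead? The path has a reaction energy of -12.0 kcal/mol in electronic energy between the minima at the two ends of the path at B3LYP-D3(BJ)/def2-SVP in the gas phase. It also has a reaction energy of -8.5 kcal/mol in electronic energy between the minima at the two ends of the path at ωB97M-V/def2-TZVP//B3LYP-D3(BJ)/def2-SVP in the gas phase. The products show a reaction energy of -4.8 kcal/mol in electronic energy between the separate, relaxed molecules of the two sides at ωB97M-V/def2-TZVP//B3LYP-D3(BJ)/def2-SVP in the gas phase.

The blind forecast of -14.0 kcal/mol for the reaction energy in electronic energy between the separate, relaxed molecules of the two sides at ωB97M-V/def2-TZVP//B3LYP-D3(BJ)/def2-SVP in the gas phase came out 9.2 kcal/mol too low.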